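A forecaster's first look falls on the drawing, `C/[N+:3]([CH2-:8])=[CH:2]/C.CCOC[C:1]#[CH:9]>>CCOC[C:1]1=[CH:9][C@H:2](C)[N:3](C)[CH2:8]1`. The step drawn here, read from left to right, is a 1,3-dipolar cycloaddition of an azomethine ylide to an alkyne. Partner A is `[CH2-:8]/[N+:3](C)=[CH:2]\C`, which bears C2, N3 and C8, and partner B is `[CH:9]#[C:1]COCC`, which bears C1 and C9. In partner A the positively charged N3 carries a methyl group and stands between C2 and C8; C2 carries a second methyl group, and C8 is a bare methylene end. In partner B the triple bond joins C1, which carries the ethoxymethyl arm, to the terminal carbon C9, which carries hydrogen. Two bonds form, C2-C9 and C8-C1, and they close a five-membered ring that holds one nitrogen atom and a new double bond between C1 and C9, while the C2-N3 double bond drops to a single bond.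

The forecaster reasoned that partner A has no electron-withdrawing substituent and should therefore have a high occupied frontier orbital. It judged partner B to be essentially unactivated. The forecaster concluded that the donor character of the ylide should govern the pairing. Such a pairing should lead to a transition state that forms early, since the ylide should already be close in shape to the ring fragment it becomes. The methyl group on C2 was thought to enlarge the orbital coefficient at that end of the ylide. The terminal carbon C9 should carry the larger coefficient of the alkyne. Pairing C2 with C9 would then give the stronger interaction and the shorter forming bond. The forecaster expected C8-C1 to be the longer of the two because C1 carries the ethoxymethyl arm. Both distances should stay long next to a full single bond. From this pairing the forecaster inferred the height of the barrier above the separated molecules.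

The saddle point in the calculation has a single imaginary frequency of 276i cm-1. The optimised structure has a C2-C9 distance of 2.47 Å at the transition state. The forecast of 2.25 Å for C2-C9 came out 0.22 Å too short. For the other new bond it has a C8-C1 distance of 2.53 Å. The forecast of 2.40 Å for C8-C1 came out 0.13 Å too short, which counts as a hit.

How far have the bonds come at this point? By bond order is meant the Wiberg bond order in the IAO basis, by charge the IAO charge, at B3LYP-D3(BJ)/def2-SVP. The new bonds carry a bond order of 0.21 for C2-C9 at the transition state and a bond order of 0.20 for C8-C1. The bonds of the starting partners stand at a bond order of 1.34 for C2-N3, a bond order of 2.63 for C9-C1 and a bond order of 1.32 for C8-N3. The two forming bonds have made 19% of their change in bond order on average. The blind forecast that the transition state would be early holds: the saddle point is early. The step has a synchronicity of 0.97 at the transition state. Along the path the bonds change in one stage, and along the path C2-C9 and C8-C1 change together.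

Now the energies: the level is B3LYP-D3(BJ)/def2-TZVP//B3LYP-D3(BJ)/def2-SVP in the gas phase, the energies are given in electronic energy and a barrier is counted from the separated molecules, unless something else is named. Closing the ring comes with a reaction energy of -77.2 kcal/mol at B3LYP-D3(BJ)/def2-TZVP//B3LYP-D3(BJ)/def2-SVP in the gas phase, in electronic energy, between the separate, relaxed molecules of the two sides. Each partner pays for its change of shape at the saddle point, and the electronic distortion energy of partner A at B3LYP-D3(BJ)/def2-SVP in the gas phase, 6.0 kcal/mol, and that of partner B, 5.9 kcal/mol, are about the same. Against that cost stands an electronic interaction energy of -14.7 kcal/mol between the two distorted partners at the transition state at B3LYP-D3(BJ)/def2-SVP in the gas phase. Next comes a 4.7 kcal/mol barrier at B3LYP-D3(BJ)/def2-TZVP//B3LYP-D3(BJ)/def2-SVP in the gas phase, in electronic energy, above the complex of the two partners. The last figure is a 0.1 kcal/mol barrier at B3LYP-D3(BJ)/def2-TZVP//B3LYP-D3(BJ)/def2-SVP in the gas phase, in electronic energy, above the separated molecules. The blind forecast of 10.0 kcal/mol for the barrier in electronic energy above the separated molecules at B3LYP-D3(BJ)/def2-TZVP//B3LYP-D3(BJ)/def2-SVP in the gas phase came out 9.9 kcal/mol too high.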